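The ring of five atoms in which the bonds change at the saddle point of `CC[N+:9](=[CH2:8])[O-:2].CC/[CH:4]=[N:1]/C>>CC[N:9]1[CH2:8][N:1](C)[C@@H:4](CC)[O:2]1` runs through C8, N9, O2, C4 and N1. The step drawn here, read from left to right, is a 1,3-dipolar cycloaddition of a nitrone to an imine.

On the left, N9 carries the formal positive charge, an ethyl group, a double bond to C8 and a single bond to O2, which bears the formal negative charge. In the partner, C4 is double-bonded to N1, with an ethyl group on C4 and a methyl group on N1. In the drawn product, C8-N1 and O2-C4 are new bonds, and C8-N9 and N1-C4 each drop to a single bond. The transition state is endo.

The saddle point and the minima on both sides were optimised at B3LYP-D3(BJ)/def2-SVP, and every other level named here is a single point on those structures. How high is the barrier at the geometry's own level? What does each other level give for this saddle point, and what for the energy of the whole step? How far does each barrier lie from the reference?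

Unless something else is named, an energy here is an electronic energy at B3LYP-D3(BJ)/def2-SVP in the gas phase and a barrier is counted from the separated molecules. The account opens with a barrier of 13.4 kcal/mol in electronic energy above the separated molecules at B3LYP-D3(BJ)/def2-SVP in the gas phase. A second basis set for that functional yields a barrier of 12.5 kcal/mol in electronic energy above the separated molecules at B3LYP-D3(BJ)/6-31G(d)//B3LYP-D3(BJ)/def2-SVP in the gas phase. Another functional brings a barrier of 12.2 kcal/mol in electronic energy above the separated molecules at PBE0-D3(BJ)/def2-SVP//B3LYP-D3(BJ)/def2-SVP in the gas phase. The single point with a third functional comes to a barrier of 17.3 kcal/mol in electronic energy above the separated molecules at M06-2X/def2-TZVP//B3LYP-D3(BJ)/def2-SVP in the gas phase. Two levels remain that share one functional and differ in basis set. One of them yields a barrier of 14.9 kcal/mol in electronic energy above the separated molecules at ωB97X-D/def2-SVP//B3LYP-D3(BJ)/def2-SVP in the gas phase. The other brings a barrier of 18.7 kcal/mol in electronic energy above the separated molecules at ωB97X-D/def2-TZVP//B3LYP-D3(BJ)/def2-SVP in the gas phase.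

Now the whole step, from the two reactants to the ring product, with the levels in the same order. The geometry's own level assigns it a reaction energy of -22.1 kcal/mol in electronic energy between the separate, relaxed molecules of the two sides at B3LYP-D3(BJ)/def2-SVP in the gas phase. The second basis set yields a reaction energy of -23.1 kcal/mol in electronic energy between the separate, relaxed molecules of the two sides at B3LYP-D3(BJ)/6-31G(d)//B3LYP-D3(BJ)/def2-SVP in the gas phase. The next two levels bring a reaction energy of -29.1 kcal/mol in electronic energy between the separate, relaxed molecules of the two sides at PBE0-D3(BJ)/def2-SVP//B3LYP-D3(BJ)/def2-SVP in the gas phase and a reaction energy of -24.9 kcal/mol in electronic energy between the separate, relaxed molecules of the two sides at M06-2X/def2-TZVP//B3LYP-D3(BJ)/def2-SVP in the gas phase. The pair that shares one functional closes the series. One member gives a reaction energy of -28.8 kcal/mol in electronic energy between the separate, relaxed molecules of the two sides at ωB97X-D/def2-SVP//B3LYP-D3(BJ)/def2-SVP in the gas phase. The other gives a reaction energy of -22.3 kcal/mol in electronic energy between the separate, relaxed molecules of the two sides at ωB97X-D/def2-TZVP//B3LYP-D3(BJ)/def2-SVP in the gas phase.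

There remains the distance of each barrier from the reference, level by level. For the second basis set, with B3LYP-D3(BJ)/def2-SVP as the reference, B3LYP-D3(BJ)/6-31G(d)//B3LYP-D3(BJ)/def2-SVP moves the barrier, counted from the separated molecules, by no more than 0.9 kcal/mol, in electronic energy in the gas phase: the two values count as about the same. Turning to the other functionals, with B3LYP-D3(BJ)/def2-SVP as the reference, PBE0-D3(BJ)/def2-SVP//B3LYP-D3(BJ)/def2-SVP gives a barrier, counted from the separated molecules, that is 1.2 kcal/mol lower, in electronic energy in the gas phase. In the next case, with B3LYP-D3(BJ)/def2-SVP as the reference, M06-2X/def2-TZVP//B3LYP-D3(BJ)/def2-SVP gives a barrier, counted from the separated molecules, that is 3.9 kcal/mol higher, in electronic energy in the gas phase. For the last pair, with B3LYP-D3(BJ)/def2-SVP as the reference, ωB97X-D/def2-SVP//B3LYP-D3(BJ)/def2-SVP gives a barrier, counted from the separated molecules, that is 1.5 kcal/mol higher, in electronic energy in the gas phase. Its partner completes the series: with B3LYP-D3(BJ)/def2-SVP as the reference, ωB97X-D/def2-TZVP//B3LYP-D3(BJ)/def2-SVP gives a barrier, counted from the separated molecules, that is 5.3 kcal/mol higher, in electronic energy in the gas phase.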